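How high is the barrier of this step? The drawing comes first.

`[Pd+:5]([c:4]1nc(sc1)-c1c(cccc1)C(=O)NCC12CCN(CC2)CC1)(<-[OH:2][B-:1]([c:6]1ccc(cc1)F)(O)O)<-[P:3](C)(C(C)(C)C)C(C)(C)C>>[Pd:5](<-[OH:2][B:1](O)O)([c:6]1ccc(F)cc1)([c:4]1nc(-c2ccccc2C(NCC23CCN(CC3)CC2)=O)sc1)<-[P:3](C(C)(C)C)(C)C(C)(C)C`

What happens here is an aryl transfer from boron to palladium (a transmetalation).

On the metal side, Pd5 holds a thiazole ring through C4. The far carbon of that ring, between its sulfur and its nitrogen, carries a benzene ring, and the neighbouring position of that benzene ring bears an amide. The amide nitrogen leads through a methylene group to a bridgehead carbon of a quinuclidine cage. Pd5 carries di-tert-butylmethylphosphine through P3.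

Behind the energies and geometries stands OrbMol v2, a neural network potential.

On the boron side, B1 carries a fluorophenyl ring through C6, hydroxy groups, and O2, which gives its electrons to Pd5. The drawing puts a positive charge on Pd5 and a negative charge on B1 at the start, and neither charge at the end.

Which group moves? C6 leaves B1 for Pd5. Is the moving carbon already in contact with the metal? C6 already touches Pd5 at the start, though the drawing shows no bond between the two. What lies opposite what? Around Pd5, C6 faces P3 and O2 faces C4 at the top.

How far has the transfer run? At the top Pd5-C6 measures 2.15 Å; it is 2.35 Å at the outset and 2.04 Å at the finish. C6-B1 is 1.65 Å at the outset and 2.04 Å at the top.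

The potential was fitted to ωB97M-V in def2-TZVPD.

What happens to the shape at boron? At the top the sum of the three oxygen-boron-oxygen angles at B1 comes to 344°; it is 329° at the outset and 360° at the finish. And how do the angles and the other bonds at the metal read? At the top the angle C4-Pd5-O2 comes to 170°; it is 173° at the outset and 172° at the finish. At the top the angle C4-Pd5-C6 comes to 87°; it is 103° at the outset and 84° at the finish. At the outset Pd5-C4 is 1.96 Å, at the top 1.97 Å, at the finish 1.96 Å. Pd5-P3 stands at 2.34 Å at the top, against 2.27 Å at the outset and 2.43 Å at the finish.

Counting starts at the starting minimum, in gas-phase electronic energy.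

The answer to the opening question is a barrier of 13.2 kcal/mol.

The barrier rests on one starting conformer.

The second minimum sits 4.0 kcal/mol below the first, which leaves 17.2 kcal/mol for the reverse step.

Just this step of the cycle was calculated.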